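`C[Si](C)(C)[N:3]=[N+:8]=[N-:5].C[C:9]#[CH:4]`

The bonds of this step change in a ring of five reacting atoms at the saddle point, N3, N8, N5, C9 and C4, in the reaction `C[Si](C)(C)[N:3]=[N+:8]=[N-:5].C[C:9]#[CH:4]>>C[Si](C)(C)[n:3]1[n:8][n:5][c:9](C)[cH:4]1`. The step drawn here, read from left to right, is a 1,3-dipolar cycloaddition of an azide to an alkyne. Trimethylsilyl azide `C[Si](C)(C)[N:3]=[N+:8]=[N-:5]` is a chain of three nitrogen atoms, N3, N8 and N5, with the trimethylsilyl group on N3; N8 carries a formal positive charge and N5 a formal negative charge. Propyne `[CH:4]#[C:9]C` is a terminal alkyne: its triple bond C4-C9 has a hydrogen on C4 and a methyl group on C9. Two bonds form, N3-C4 and N5-C9, each joining one end of the azide chain to one end of the alkyne. N3-N8 and N8-N5, drawn double in the azide, and C4-C9, drawn triple in the alkyne, are ring bonds in `C[c:9]1[cH:4][n:3]([Si](C)(C)C)[n:8][n:5]1`. New in this product is a five-membered triazole ring without formal charges, in which N3 bears the trimethylsilyl group, C9 the methyl group and C4 a hydrogen. The two barriers told here count from the separated molecules; in this class two molecules meet at the saddle point; all at B3LYP-D3(BJ)/def2-SVP in the gas phase, the geometries and harmonic frequencies too. The zero-point energy is the vibrational energy left at absolute zero; the saddle point's share less the starting point's is added to the electronic barrier. For this step the calculation gives 17.9 kcal/mol in electronic energy and 18.7 kcal/mol with zero-point energy: its correction is +0.8 kcal/mol. Four in five of 177 counted steps of the class show a correction from +0.5 kcal/mol to +0.9 kcal/mol, median +0.7 kcal/mol; this step's correction lies inside that range. Adding 0.7 kcal/mol to the electronic barrier of each of these steps gave the one with zero-point energy to within 0.2 kcal/mol in at least four cases in five: the margin to keep. On this step the rule predicts 18.6 kcal/mol, the calculation finds 18.7 kcal/mol, 0.1 kcal/mol away, inside the margin.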